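`CC12C[C:4](=O)[CH:8]1[N:2]=[CH:6]C2`

Student: If a paper quotes one barrier for this acyl shift, how far does that number depend on the level at which it was evaluated?

Tutor: Begin with the ring of atoms in which the bonds change. At the saddle point the reacting atoms C4, C8, N2 and C6 form a ring of four. To see where it comes from, read the reactant `CC12C[C:4](=O)[CH:8]1[N:2]=[CH:6]C2`. The carbonyl carbon C4 is bonded to C8, C8 is bonded to the nitrogen N2, and N2 is doubly bonded to C6. Now read the product `CC12C[C:4](=O)[CH:6](C1)[N:2]=[CH:8]2`. There C4 sits on C6, and the double bond to nitrogen lies on the other side. So C4-C8 breaks and C6-C4 forms. In the same step C8-N2 rises to a double bond, and C6-N2 drops to a single bond. The carbonyl carbon walks from one neighbour of the nitrogen to the other, and the imine turns round to make room for it. The whole step is `CC12C[C:4](=O)[CH:8]1[N:2]=[CH:6]C2>>CC12C[C:4](=O)[CH:6](C1)[N:2]=[CH:8]2`.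

What is open, then? How high is the saddle point above the reactant? Does the answer differ when the energy is evaluated another way on the same structures? A convention is needed before any value: energies are given in electronic energy at B3LYP-D3(BJ)/def2-SVP in the gas phase, unless something else is named, and a barrier is counted from the minimum at the reactant end of the path. The saddle point and both minima were optimised there, and every other level is a single point on those structures.

At the geometry's own level the migration has a barrier of 53.5 kcal/mol in electronic energy above the minimum at the reactant end of the path at B3LYP-D3(BJ)/def2-SVP in the gas phase. The product end lies at a reaction energy of -7.8 kcal/mol in electronic energy between the minima at the two ends of the path at B3LYP-D3(BJ)/def2-SVP in the gas phase.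

Take next the level whose name lacks only the dispersion term. The calculation finds a barrier of 54.1 kcal/mol in electronic energy above the minimum at the reactant end of the path at B3LYP/def2-SVP//B3LYP-D3(BJ)/def2-SVP in the gas phase. As for the shift, going from B3LYP-D3(BJ)/def2-SVP to B3LYP/def2-SVP//B3LYP-D3(BJ)/def2-SVP, in electronic energy in the gas phase, moves the barrier, counted from the minimum at the reactant end of the path, by 0.6 kcal/mol, which counts as about the same.

Now the two levels with the other basis set, one after another. For the migration of C4 the single points yield a barrier of 55.5 kcal/mol in electronic energy above the minimum at the reactant end of the path at M06-2X/def2-TZVP//B3LYP-D3(BJ)/def2-SVP in the gas phase. Set against the starting value, going from B3LYP-D3(BJ)/def2-SVP to M06-2X/def2-TZVP//B3LYP-D3(BJ)/def2-SVP, in electronic energy in the gas phase, raises the barrier, counted from the minimum at the reactant end of the path, by 2.0 kcal/mol. Its reaction energy comes out as a reaction energy of -9.3 kcal/mol in electronic energy between the minima at the two ends of the path at M06-2X/def2-TZVP//B3LYP-D3(BJ)/def2-SVP in the gas phase.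

One level remains, and it gives a barrier of 56.9 kcal/mol in electronic energy above the minimum at the reactant end of the path at ωB97M-V/def2-TZVP//B3LYP-D3(BJ)/def2-SVP in the gas phase, with a reaction energy of -9.7 kcal/mol in electronic energy between the minima at the two ends of the path at ωB97M-V/def2-TZVP//B3LYP-D3(BJ)/def2-SVP in the gas phase. Here going from B3LYP-D3(BJ)/def2-SVP to ωB97M-V/def2-TZVP//B3LYP-D3(BJ)/def2-SVP, in electronic energy in the gas phase, raises the barrier, counted from the minimum at the reactant end of the path, by 3.4 kcal/mol.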